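The forecaster thought of a six-carbon chain with a double bond at each end. I write the step down as drawn: `CO[C:4](=[CH2:5])[CH2:7][CH2:3][C:8](C(F)(F)F)=[CH2:6]>>CO[C:4]([CH2:5][CH2:6][C:8](C(F)(F)F)=[CH2:3])=[CH2:7]`. As drawn, from left to right, this step is a Cope rearrangement. The molecules on the two sides of this step are the same, though atoms have changed places: the step is degenerate.

I read the drawing. The chain runs C5, C4, C7, C3, C8, C6. The methoxy group sits on C4. The trifluoromethyl group sits on C8. C5-C6 forms. C7-C3 breaks. C4-C7 rises to a double bond, and so does C3-C8. C5-C4 drops to a single bond, and so does C8-C6. The reacting atoms form a ring of six atoms. At the saddle point they lie roughly as in the boat form of cyclohexane.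

Now the forecast, one item at a time. The position comes first. The forecaster reasoned that a step with identical ends should have a central transition state.

Next, the lengths. The forecaster argued that both substituents would sit where the ring carries the largest unpaired-electron character. It reasoned that the methoxy group would stabilize that character strongly, and that the trifluoromethyl group would do so more weakly. The forecaster expected a tighter, diyl-like geometry from this. The partial bonds C5-C6 and C7-C3 should then be shorter than in the unsubstituted parent. The forecaster guessed one value for both.

Then the barrier. The forecaster reasoned that a boat would place the two allyl halves eclipsed. It reasoned that the central carbons would come into repulsive proximity. The forecaster expected the boat to lie above the chair alternative. It reasoned that the same stabilization would bring the barrier below that of the parent boat.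

That leaves three items to check. I start with the energy. Here the level is PBE0-D3(BJ)/def2-SVP//B3LYP-D3(BJ)/def2-SVP in the gas phase, energies are told in electronic energy and a barrier is measured from the reactant at its lowest located minimum, save where something else is named. The two ends of the path come to a 0.0 kcal/mol reaction energy at PBE0-D3(BJ)/def2-SVP//B3LYP-D3(BJ)/def2-SVP in the gas phase, in electronic energy, between the reactant and the product, each at its lowest located minimum. The climb comes out as a 39.5 kcal/mol barrier at PBE0-D3(BJ)/def2-SVP//B3LYP-D3(BJ)/def2-SVP in the gas phase, in electronic energy, above the reactant at its lowest located minimum. The blind forecast of 36.0 kcal/mol for the barrier in electronic energy above the reactant at its lowest located minimum at PBE0-D3(BJ)/def2-SVP//B3LYP-D3(BJ)/def2-SVP in the gas phase turned out 3.5 kcal/mol too low.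

I move to the geometry, and I take the bond that breaks. The path opens with C7-C3 measuring 1.53 Å at the reactant end of the path. The optimised saddle point has C7-C3 measuring 2.05 Å at the transition state. The forecast of 2.04 Å for C7-C3 turned out 0.01 Å too short, which counts as a hit.

Now the new bond. The path closes with C5-C6 measuring 1.55 Å at the product end of the path. The saddle point has C5-C6 measuring 2.11 Å at the transition state. The forecast of 2.04 Å for C5-C6 turned out 0.07 Å too short, which counts as a hit. Side by side, C7-C3 at the transition state, 2.05 Å, is shorter than C5-C6, 2.11 Å.

Lengths are one view of the ring. I want the electrons too. By bond order is meant the Wiberg bond order in the IAO basis, by charge the IAO charge, at B3LYP-D3(BJ)/def2-SVP.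

I begin with the carbons of the new bond. I set C5 with a charge of -0.36 e at the reactant end of the path beside C5 with a charge of -0.30 e at the transition state. At the other end I set C6 with a charge of -0.27 e at the reactant end of the path beside C6 with a charge of -0.24 e at the transition state. Across the bond that breaks I set C7 with a charge of -0.26 e at the reactant end of the path beside C7 with a charge of -0.32 e at the transition state. Its partner gives C3 with a charge of -0.24 e at the reactant end of the path beside C3 with a charge of -0.25 e at the transition state.

Now the bond orders. The two partial bonds show a bond order of 0.47 for C5-C6 and a bond order of 0.52 for C7-C3. Around the ring the calculation has a bond order of 1.33 for C4-C7 and a bond order of 1.36 for C3-C8. Beside them stand a bond order of 1.38 for C5-C4 and a bond order of 1.41 for C8-C6.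

How far has each partial bond come? C5-C6 has made 48% of its change in bond order. C7-C3 has made 48% of its change in bond order. C7-C3 and C5-C6 are about equally far along at the transition state. I note a synchronicity of 1.00 at the transition state. Along the path the bonds change in one stage. The blind forecast that the transition state would be central holds: the saddle point is central.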